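A: Take the groups around the reacting atoms in `CS[C:8](=[S:1])[O:3][c:5]1ccccc1C(C)C>>CS[C:8]([S:1][c:5]1ccccc1C(C)C)=[O:3]`. On the left, C8 carries a methylthio group, a double bond to S1 and a single bond to O3. O3 leads on to the ring carbon C5, and the ring position next to C5 bears an isopropyl group.

B: And on the right?

A: C5 is bonded to S1, and O3 is the atom doubly bonded to C8. The step drawn here, read from left to right, is a 1,3 shift of an aryl group from oxygen to sulfur in O-aryl thiono compounds.

B: Which bonds have to change?

A: C5-S1 forms and C5-O3 breaks. O3-C8 rises to a double bond, and C8-S1 drops to a single bond.

B: The aryl group passes between two atoms that both stand on C8. What distances does the saddle point have?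

A: The ends of the path have a C5-O3 distance of 1.40 Å at the reactant end of the path and a C5-S1 distance of 1.79 Å at the product end of the path. The optimised structure of the saddle point has 2.36 Å for C5-S1 and 1.91 Å for C5-O3 at the transition state.

B: How far has each bond come, and where does that place the transition state?

A: By bond order is meant the Wiberg bond order in the IAO basis, by charge the IAO charge, at B3LYP-D3(BJ)/def2-SVP. The calculation has a bond order of 0.49 for C5-S1 at the transition state and a bond order of 0.39 for C5-O3. Put as progress, C5-S1 has made 49% of its change in bond order, and C5-O3 has made 58% of its change in bond order. The transition state is central, with a synchronicity of 0.91 at the transition state. Along the whole route, the path runs in one stage.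

B: What about the two bonds at C8?

A: There the transition state has a bond order of 1.44 for O3-C8 at the transition state and a bond order of 1.32 for C8-S1.

B: Which of the two heteroatoms gives up electrons on the way?

A: The path opens with S1 with a charge of -0.16 e at the reactant end of the path and O3 with a charge of -0.29 e. The transition state has S1 with a charge of -0.07 e at the transition state and O3 with a charge of -0.39 e.

B: What moves in the mode that crosses the saddle?

A: The calculation finds a single imaginary frequency of 536i cm-1, and of the stretching of the two forming and breaking bonds in the imaginary mode, C5-O3 makes up 73%.

B: How high is the pass?

A: Here is the convention: the setting, unless another is named: electronic energy, ωB97M-V/def2-TZVP//B3LYP-D3(BJ)/def2-SVP, the gas phase, with a barrier measured from the reactant at its lowest located minimum. The climb comes out as a barrier of 42.2 kcal/mol in electronic energy above the reactant at its lowest located minimum at ωB97M-V/def2-TZVP//B3LYP-D3(BJ)/def2-SVP in the gas phase.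

B: And where does the step end?

A: The step closes with a reaction energy of -13.9 kcal/mol in electronic energy between the reactant and the product, each at its lowest located minimum at ωB97M-V/def2-TZVP//B3LYP-D3(BJ)/def2-SVP in the gas phase.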